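Seeing only `c1cccc(-c2c(cncc2)CN[CH:7][c:1]2cc(cc(C(F)(F)F)c2)C(F)(F)F)c1F.[CH2:3]=[CH:8]C#N>>c1c(C(F)(F)F)cc(C(F)(F)F)c[c:1]1[C@H:7](NCc1cnccc1-c1c(F)cccc1)[CH2:3][CH:8]C#N`, the forecaster reasoned that the radical at C7 should be strongly stabilised by the adjacent nitrogen lone pair and by the aryl ring at C1. As drawn, the step is an addition of a carbon radical to an alkene that carries an acceptor group. What has to be known about this step? First, how high its barrier stands.

The forecaster reasoned that this stabilisation would largely be lost on addition, and that the barrier should be higher than for a simple alkyl radical. Against that, it argued that the nitrogen should make the radical electron-rich and give a favourable polar match with the electron-poor alkene. The two trifluoromethyl groups were expected to have a small net effect. The forecaster expected the substrate to bind the acrylonitrile through dispersion and weak polar contacts, and it reasoned that this binding would raise the apparent barrier. It judged that polar assistance would be offset by radical stabilisation.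

Second, how tight is the transition state? The forecaster reasoned that a stabilised radical and a moderately exothermic step should give an early to middling transition state, and it expected the forming C7-C3 bond to be slightly tighter than for a very reactive alkyl radical.

Each of these questions needs a number, and a number needs a convention. Barriers start from the complex of the two partners, in gas-phase electronic energy. The neural network potential OrbMol v2 gave coordinates and energies.

So what is the barrier? The calculation finds a 13.0 kcal/mol barrier for this addition. The blind forecast of 10.0 kcal/mol for the barrier ended up 3.0 kcal/mol too low. And what is the energy balance of the step? It comes to a reaction energy of -8.2 kcal/mol from the first minimum to the last. Just one starting conformer and arrangement of the partners was followed.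

Now the geometry, which can be examined bond by bond. The bond C3-C8 is double in the acrylonitrile and becomes single in the product. Its three pictures give C3-C8 of length 1.33 Å in the path's first minimum, a C3-C8 distance of 1.37 Å at the saddle and a C3-C8 distance of 1.49 Å at the product end of the path. What happens at C7-C1, drawn as a single bond on both sides? The calculation yields a C7-C1 length of 1.41 Å in the path's first minimum, a C7-C1 distance of 1.46 Å in the transition structure and a C7-C1 distance of 1.52 Å at the path's end.

That leaves the bond the whole step is about. The new bond shows C7-C3 of length 1.56 Å in the path's last minimum, against a C7-C3 distance of 2.18 Å in the transition state. The forecast of 2.25 Å for C7-C3 turned out 0.07 Å too long. The potential imitates ωB97M-V in def2-TZVPD.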